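What comes apart in this four-membered ring, and what does each reacting atom bear on either side of the arrow?

The groups at the reacting atoms can be read straight off the drawing: `N#CC[C@H:4]1[CH2:5][C:6](=O)[O:9]1>>N#CC[CH:4]=[CH2:5].O=[C:6]=[O:9]`.

As drawn, from left to right, this step is a loss of carbon dioxide from a beta-lactone ([2+2] cycloreversion to an alkene).

The reactant has a ring of four atoms: C4, C5, C6 and O9, in that order, with O9 bonded back to C4. C4 carries one hydrogen and a cyanomethyl side chain, a methylene group that ends in the cyano group, and it is the one stereocentre drawn. C5 is a ring methylene with two hydrogens, placed between C4 and the carbonyl carbon. C6 is that carbonyl carbon: it has an exocyclic oxygen, drawn with a double bond, and its two ring neighbours are C5 and O9. O9 is the ring oxygen, bonded to C6 on one side and to C4 on the other. The cyano group stands outside the ring, one methylene away from C4, and no bond of the side chain changes.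

All four bonds that change belong to the ring. Two bonds break: C5-C6 and C4-O9. The other two ring bonds stay in place: C5-C4 rises to a double bond, and O9-C6 rises to a double bond. No pair of atoms that was unbonded in the reactant becomes bonded.

The ring is gone, and two molecules stand in its place. In `[CH2:5]=[CH:4]CC#N` the new feature is the alkene: C4 now bears one hydrogen and the cyanomethyl side chain, C5 is a methylene end, and the stereocentre has disappeared. In `O=[C:6]=[O:9]` C6 now bears two double bonds to oxygen, one of them to O9.

In this class one molecule passes through the saddle point; level, geometries and harmonic frequencies: B3LYP-D3(BJ)/def2-SVP; an ideal gas, 298.15 K, 1 atm; barriers count from the reactant at its lowest located minimum.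

From electronic to Gibbs free energy a barrier adds three changes: zero-point energy, thermal enthalpy, and entropy times minus the temperature.

A correction of -3.3 kcal/mol leads from 40.7 kcal/mol in electronic energy to 37.4 kcal/mol in free energy.

One molecule keeps its translation and nearly all its rotation: the entropy term alone comes to -1.0 kcal/mol.

Over 170 counted reactions of the class: a median of -2.9 kcal/mol, -3.4 kcal/mol to -2.3 kcal/mol for four in five; here it lies inside that range.

Among these reactions a correction of -2.9 kcal/mol brought the electronic barrier to the one in free energy, within a margin of 0.6 kcal/mol, in at least four cases in five.

For this reaction the median correction gives 37.8 kcal/mol, the computed barrier 37.4 kcal/mol: a gap of 0.4 kcal/mol, inside the margin.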